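Bonds to make and break in `[CH3:9][OH:3].COC(=O)C[N:2]=[CH2:6]>>[CH2:9]=[O:3].COC(=O)C[NH:2][CH3:6]`: H9-C6 forms, H3-N2 forms, H9-C9 breaks, O3-H3 breaks. As drawn, from left to right, this step is an uncatalysed transfer of two hydrogens from an alcohol to an imine. On the left stand methanol, `[CH3:9][OH:3]`, and the imine `[CH2:6]=[N:2]CC(=O)OC`. In methanol, C9 carries three hydrogens, H9 among them, and O3, which carries H3. In the imine, N2 is double-bonded to C6, a methylene end with two hydrogens and nothing else, and on its other side N2 carries a methylene group joined to the carbonyl carbon of a methyl ester. On the right stand formaldehyde, `[CH2:9]=[O:3]`, and the secondary amine `[CH3:6][NH:2]CC(=O)OC`, the methyl ester of sarcosine. C9-O3 rises to a double bond, and C9 is left with two hydrogens. C6-N2 drops to a single bond, C6 is now a methyl carbon, and N2 bears the former H3, with C6 and the methylene group as its other two partners. By reaction energy is meant the difference between the separate, relaxed molecules of the two sides; the geometries come from B3LYP-D3(BJ)/def2-SVP and stay the same at both levels; the energies are electronic, in the gas phase. For this step the calculation gives a reaction energy of -5.3 kcal/mol at M06-2X/def2-TZVP and of -6.3 kcal/mol at ωB97M-V/def2-TZVP; the shift is -1.0 kcal/mol. Over 168 counted steps of this class, shifts run from -1.6 kcal/mol to -0.9 kcal/mol in eight cases of ten, with a median of -1.2 kcal/mol; this step, one of those counted, lies inside that span. Given a further step of the class, its reaction energy at M06-2X/def2-TZVP less 1.2 kcal/mol stands for the one at ωB97M-V/def2-TZVP, usually to within 0.4 kcal/mol, that span's farthest reach from its median; the margin is on the shift between the two levels alone, not on how accurate either level is. For this step the rule yields -5.3 kcal/mol less 1.2 kcal/mol, that is -6.5 kcal/mol; at ωB97M-V/def2-TZVP the calculation gives -6.3 kcal/mol; 0.2 kcal/mol apart, inside the margin.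

How often such an estimate holds was counted on some computed cases of the class; for further cases it may hold less often.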